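Student: For `CC(C)S(=O)(=O)n1c(N)nc2ccc(/C(=C/[C:2]#[CH:1])c3ccc(N(C)C)cc3)cc21.Fc1ccc(C[N:8]=[N+:3]=[N-:4])cc1>>CC(C)S(=O)(=O)n1c(N)nc2ccc(/C(=C/[c:2]3[cH:1][n:8](Cc4ccc(F)cc4)[n:3][n:4]3)c3ccc(N(C)C)cc3)cc21`, how large is the barrier, and how long are the two new bonds at the transition state?

Tutor: The forecaster reasoned that this alkyne carried no strong acceptor, and that the barrier should get no great help from it. The forecaster had the structures, the bonds that change, the method and what was asked, but no number. It thought that conjugation with the vinyl unit and the electron-rich aryl groups should narrow the frontier orbital gap slightly. It expected the barrier to sit a little under that of a simple alkyl alkyne for that reason. It also reasoned that the alkyne would have to give up part of this conjugation when it distorted. The forecaster argued that in the gas phase the large substrate and the fluorobenzyl ring should form attractive contacts before reaction. It expected part of that attraction to be lost in the compact arrangement needed for reaction. It judged that this loss would offset the conjugative benefit. The forecaster concluded with one figure for the barrier.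

For the geometry, the forecaster reasoned that the terminal carbon C1 would be open to a closer approach. It thought that N8 would carry nucleophilic character. It expected the bond at C2 to be slightly longer because C2 bore the vinyl substituent. It guessed one length for C1-N8 and a slightly greater one for C2-N4.

Now let us read the drawing itself, slowly. The drawing shows a cycloaddition of an azide to a terminal alkyne that gives the 1,4-triazole. On the left stand the substrate, with C1 at the end of its alkyne and C2 bonded to the vinyl carbon, and the fluorobenzyl azide, with N8 on the benzylic carbon and N4 at the far end of the chain. Two bonds form, C1-N8 and C2-N4. The product carries a five-membered triazole ring.

Next comes the calculation, one question at a time. Both geometries and energies were computed with OrbMol v2, a neural network potential. The potential approximates ωB97M-V/def2-TZVPD. Energies and geometries both carry a correction from a small network trained on like steps at the potential's target DFT level. Note this convention too: barriers count from the two partners' complex, as gas-phase electronic energy. Your first question was the height, and here the calculation arrives at a barrier that comes to 30.7 kcal/mol. The blind guess of 23.0 kcal/mol for the barrier lies 7.7 kcal/mol under the calculated value. For the step as a whole there is an energy of reaction of -61.3 kcal/mol between the path's two minima. The start is one located arrangement of the partners, in one conformer, which need not be the lowest.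

Your second question concerns the bonds, and one definition comes in here: GFN2-xTB yielded the Wiberg bond orders and the charges. The two new bonds show a C1-N8 bond order of 0.32 at the saddle and a C2-N4 bond order of 0.26. The old alkyne bond carries a C1-C2 bond order of 2.47. The azide chain has an N8-N3 bond order of 1.41 and an N3-N4 bond order of 2.12.

For the lengths, keep the finished ring in view, which has C1-N8 at 1.35 Å at the end of the path and a C2-N4 distance of 1.36 Å at the path's product end. Now the saddle point itself. The new bond at the terminal carbon shows a C1-N8 length of 2.06 Å at the saddle point. The guess of 2.10 Å for C1-N8 is 0.04 Å longer than the calculated value. Over at the internal carbon, the optimised structure shows C2-N4 at 2.19 Å in the transition state. The guess of 2.20 Å for C2-N4 is 0.01 Å longer than the calculated value.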